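Student: How high is the barrier for this step, and how far does the number differ from level to level?

Tutor: Start from the drawing, `[N-:5]=[N+:3]=[O:1].CC(=O)N(C)[CH:9]=[CH2:2]>>CC(=O)N(C)[C@H:9]1[O:1][N:3]=[N:5][CH2:2]1`, and look at what sits on the reacting atoms. C9 carries one hydrogen and the amide nitrogen, and that nitrogen also bears a methyl group and an acetyl group. C2 is the methylene end of the double bond. In the other molecule, O1 and N5 are the two ends of a chain of three atoms: N3 stands in the middle with the positive formal charge, and N5 carries the negative one. Two bonds form, O1-C9 and N5-C2. C9-C2 drops to a single bond, and O1-N3 drops to a single bond as well. The drawn product holds a ring of five atoms: C9, O1, N3, N5 and C2.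

As drawn, from left to right, this step is a 1,3-dipolar cycloaddition of nitrous oxide to an alkene.

At the saddle point the reacting atoms form a ring of five atoms. That saddle point and the minima on both sides were optimised at B3LYP-D3(BJ)/def2-SVP, and every other level is a single point on those geometries. How high is the barrier there? What does the dispersion term do to it, and what do the other levels give?

For the energies that come now, the level is B3LYP-D3(BJ)/def2-SVP in the gas phase, the energies are given in electronic energy and a barrier is counted from the separated molecules, unless something else is named.

Take the shifts before the barriers, and begin with the dispersion term: at B3LYP-D3(BJ)/def2-SVP, in electronic energy, the D3(BJ) dispersion term lowers the barrier, counted from the separated molecules, by 4.9 kcal/mol. Now the two levels with the other basis set. With B3LYP-D3(BJ)/def2-SVP as the reference, PBE0-D3(BJ)/def2-TZVP//B3LYP-D3(BJ)/def2-SVP gives a barrier, counted from the separated molecules, that is 3.0 kcal/mol higher, in electronic energy in the gas phase. For the remaining level, with B3LYP-D3(BJ)/def2-SVP as the reference, ωB97M-V/def2-TZVP//B3LYP-D3(BJ)/def2-SVP gives a barrier, counted from the separated molecules, that is 6.2 kcal/mol higher, in electronic energy in the gas phase.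

Here are the barriers themselves, in the same order: with the saddle point and the minima on both sides kept as optimised at B3LYP-D3(BJ)/def2-SVP, the barrier in electronic energy above the separated molecules in the gas phase comes to 21.0 kcal/mol at B3LYP-D3(BJ)/def2-SVP, 25.9 kcal/mol at B3LYP/def2-SVP, 24.0 kcal/mol at PBE0-D3(BJ)/def2-TZVP and 27.2 kcal/mol at ωB97M-V/def2-TZVP.

What about the two ends of the step, the ring against the two starting molecules? Take the levels in the same order again. The step comes with a reaction energy of -5.3 kcal/mol at B3LYP-D3(BJ)/def2-SVP in the gas phase, in electronic energy, between the separate, relaxed molecules of the two sides. Beside it stands a reaction energy of -0.9 kcal/mol at B3LYP/def2-SVP//B3LYP-D3(BJ)/def2-SVP in the gas phase, in electronic energy, between the separate, relaxed molecules of the two sides. The two remaining levels give a reaction energy of -8.1 kcal/mol at PBE0-D3(BJ)/def2-TZVP//B3LYP-D3(BJ)/def2-SVP in the gas phase, in electronic energy, between the separate, relaxed molecules of the two sides and a reaction energy of -10.4 kcal/mol at ωB97M-V/def2-TZVP//B3LYP-D3(BJ)/def2-SVP in the gas phase, in electronic energy, between the separate, relaxed molecules of the two sides.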